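Student: When these two molecules join into a ring, where along the way does the energy peak, and how far have the new bonds come there?

Let us start at the reactant end, with both molecules still intact. One is `C[CH:8]=[N+:2]=[N-:1]`, a chain of three reacting atoms: the carbon C8, which carries a methyl group and a hydrogen, then N2 with a formal positive charge, then the terminal N1 with a formal negative charge. The other is `COC[CH:9]=[CH2:4]`, whose reacting part is the double bond between the methylene end C4 and C9, the carbon that carries the methoxymethyl group. The product is `COC[C@H:9]1[N:1]=[N:2][C@H:8](C)[CH2:4]1`, a ring of five atoms as drawn.

Reading the two drawings side by side tells us what must happen. C8-C4 forms and N1-C9 forms, so the chain is tied to the alkene at its two ends. C8-N2 drops to a single bond, and C4-C9 drops to a single bond. In the product N2 and N1 are joined by a double bond and the formal charges are gone. The reacting atoms form a ring of five atoms at the transition state.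

That leaves the questions the drawings cannot answer. How high is the climb? Where on the path does the top lie? How long are the two new bonds at a given point, and how much bonding do they carry there?

Two conventions are needed for that. On the bonding, by bond order is meant the Wiberg bond order in the IAO basis, by charge the IAO charge. On the energies, what follows is electronic energy at B3LYP-D3(BJ)/def2-SVP in the gas phase wherever nothing else is named, with each barrier counted from the complex of the two partners.

Now walk along the path and keep your eyes on the two gaps that are to close, the one at the carbon end of the chain and the one at the nitrogen end. In the calculation, at 25% of the stretch of the path in which the bonds change the electronic energy at B3LYP-D3(BJ)/def2-SVP in the gas phase is 11.4 kcal/mol above the complex of the two partners, with C8-C4 at 2.40 Å (bond order 0.19), N1-C9 at 2.45 Å (0.15).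

Where is the top? According to the computed path, the transition state comes at 38% of the stretch of the path in which the bonds change, and judged by how far the bond changes have come, the transition state is early. The optimised saddle point stands for a 13.2 kcal/mol barrier in electronic energy above the complex of the two partners at B3LYP-D3(BJ)/def2-SVP in the gas phase. A single-point energy on the same geometry yields a 15.5 kcal/mol barrier in electronic energy above the complex of the two partners at ωB97M-V/def2-TZVP//B3LYP-D3(BJ)/def2-SVP in the gas phase.

Does anything interrupt the way from here to the ring? As for its form, the path has a single stage.

Look next at the same two distances and their bond orders a little beyond the top, and read the energy beside them: at 51% of the stretch of the path in which the bonds change the electronic energy at B3LYP-D3(BJ)/def2-SVP in the gas phase is 10.2 kcal/mol above the complex of the two partners, with C8-C4 at 2.05 Å (bond order 0.58), N1-C9 at 2.20 Å (0.45).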